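The question is which bonds change between which atoms in `C=C[C:6]([CH:3]=[CH2:4])=[O:7].C1C[CH:1]=[CH:8]1>>C=C[C:6]1=[CH:3][CH2:4][C@H:8]2CC[C@H:1]2[O:7]1`, and what barrier the step has. The carbonyl carbon C6 of `C=C[C:6](=[O:7])[CH:3]=[CH2:4]` bears the oxygen O7 and two vinyl groups. One vinyl group is the reacting one: C3 is its carbon on C6, and C4 is its methylene end. The other vinyl group stands on C6 and takes part in none of the bond changes as drawn. In `[CH:1]1=[CH:8]CC1`, a cyclobutene, C1 and C8 are the two carbons of the double bond. Each bears one hydrogen and one methylene group of the four-membered ring, and those two methylene groups are bonded to each other. The step drawn here, read from left to right, is a hetero-Diels-Alder reaction of a heterodiene with an alkene. The heterodiene is the chain O7, C6, C3, C4, with the double bonds C6-O7 and C3-C4 on either side of the single bond C3-C6. The alkene is the double bond C8-C1. Two bonds form: C4-C8 joins the methylene end of the vinyl group to one alkene carbon, and O7-C1 joins the carbonyl oxygen to the other. C3-C6 rises to a double bond. C4-C3 drops to a single bond, C6-O7 drops to a single bond, and C8-C1 drops to a single bond. At the transition state the reacting atoms form a ring of six atoms, and its shape is exo. In the product `C=C[C:6]1=[CH:3][CH2:4][C@H:8]2CC[C@H:1]2[O:7]1` the new ring runs through O7, C6, C3, C4, C8 and C1, and it is fused to the four-membered ring at C8-C1. Electronic energies in the gas phase, barriers from the separated molecules; both levels on geometries from B3LYP-D3(BJ)/def2-SVP. 19.9 kcal/mol at B3LYP/def2-SVP, 12.9 kcal/mol at B3LYP-D3(BJ)/def2-SVP: this step's barrier moves by -7.0 kcal/mol between the two. Among the 153 steps of its class computed alike the median move is -7.4 kcal/mol; between -8.5 kcal/mol and -6.5 kcal/mol lie eight of ten: this step lies inside that span. Add the class's median to a barrier at B3LYP/def2-SVP: in eight of ten or more of these steps the sum lay within 1.1 kcal/mol of the barrier at B3LYP-D3(BJ)/def2-SVP; on a next step of the class allow for as much. For this step the sum is 12.5 kcal/mol and the barrier at B3LYP-D3(BJ)/def2-SVP 12.9 kcal/mol: 0.4 kcal/mol apart, within the allowance; without the median added the miss is 7.0 kcal/mol; this step is one of the 153 steps counted.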